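The bonds to account for stand in the reaction as drawn, `COC[c:4]1nc[cH:5][n:8][n:6]1.COC(=O)C[C:3]#[CH:7]>>COC[c:4]1nc[cH:5][cH:7][c:3]1CC(=O)OC.[N:8]#[N:6]`. C4-C3 forms and C5-C7 forms, while C4-N6 breaks and N8-C5 breaks. The six-membered ring on the left carries the methoxymethyl group on C4, and the alkyne carries a methylene on C3 that leads to the ester group. In the ring on the right, C3 and C7 stand in place of N6 and N8, and those two nitrogen atoms leave as a molecule of their own.

The step drawn here, read from left to right, is a Diels-Alder reaction of a triazine or pyridazine with an alkyne in which dinitrogen leaves in the same kinetic step. From the saddle point the path followed at this level leads down to the aromatic ring and dinitrogen and passes the bicyclic adduct's geometry without stopping at a minimum.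

How high is the saddle point on this path, and which of several correct numbers goes by the name of barrier? Does the answer depend on the kind of energy, and on the point where the count starts?

As the count begins, here the level is ωB97M-V/def2-TZVP//B3LYP-D3(BJ)/def2-SVP in the gas phase, energies are told in electronic energy and a barrier is measured from the separated molecules, save where something else is named. The saddle point of the step carries a barrier of 21.5 kcal/mol in electronic energy above the separated molecules at ωB97M-V/def2-TZVP//B3LYP-D3(BJ)/def2-SVP in the gas phase.

What happens once the vibrations of the molecules enter? With them the calculation arrives at a barrier of 22.6 kcal/mol in electronic energy with zero-point energy above the separated molecules at ωB97M-V/def2-TZVP//B3LYP-D3(BJ)/def2-SVP in the gas phase. The next kind of energy brings a barrier of 22.0 kcal/mol in enthalpy above the separated molecules at ωB97M-V/def2-TZVP//B3LYP-D3(BJ)/def2-SVP in the gas phase.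

And the free energy? The free energy of activation is the difference in free energy between the transition state and the starting point of the count, the quantity that enters a rate constant. The harmonic treatment yields a barrier of 36.8 kcal/mol in free energy (harmonic, 1 atm) above the separated molecules at ωB97M-V/def2-TZVP//B3LYP-D3(BJ)/def2-SVP in the gas phase. How much hangs on the low modes? The treatment after Grimme brings a barrier of 37.0 kcal/mol in free energy (low modes after Grimme, 1 atm) above the separated molecules at ωB97M-V/def2-TZVP//B3LYP-D3(BJ)/def2-SVP in the gas phase. What of the standard state? A change of standard state takes the harmonic treatment to a barrier of 34.9 kcal/mol in free energy (harmonic, 1 M) above the separated molecules at ωB97M-V/def2-TZVP//B3LYP-D3(BJ)/def2-SVP in the gas phase. The same change takes the treatment after Grimme to a barrier of 35.1 kcal/mol in free energy (low modes after Grimme, 1 M) above the separated molecules at ωB97M-V/def2-TZVP//B3LYP-D3(BJ)/def2-SVP in the gas phase.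

From where is the barrier counted? Every number so far starts from the separated molecules. The two partners also form a complex, and that complex is a second zero. From it the calculation reports a barrier of 28.3 kcal/mol in electronic energy above the complex of the two partners at ωB97M-V/def2-TZVP//B3LYP-D3(BJ)/def2-SVP in the gas phase. The same zero, taken with the low modes after Grimme, gives a barrier of 30.4 kcal/mol in free energy (low modes after Grimme, 1 atm) above the complex of the two partners at ωB97M-V/def2-TZVP//B3LYP-D3(BJ)/def2-SVP in the gas phase.

How far apart do the two zeros lie? Counted from the complex of the two partners the barrier in electronic energy at B3LYP-D3(BJ)/def2-SVP in the gas phase is 9.5 kcal/mol higher than counted from the separated molecules. One caution: in a basis of this size each partner borrows the other's basis functions once the two are close, which lowers the complex and the transition state by a few kcal/mol against the separated molecules (basis-set superposition).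

Where does the step lead? The step shows a reaction energy that comes to -96.2 kcal/mol in electronic energy between the minima at the two ends of the path at B3LYP-D3(BJ)/def2-SVP in the gas phase. The same step shows a reaction energy that comes to -98.5 kcal/mol in electronic energy between the minima at the two ends of the path at ωB97M-V/def2-TZVP//B3LYP-D3(BJ)/def2-SVP in the gas phase.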